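Seeing `c1cc([N+:4]#[C-:2])co1.CS[c:10]1[n:1][n:7][c:11](SC)[n:8][n:6]1>>CS[C@@:10]12[C:2](=[N:4]c3ccoc3)[C@@:11](SC)([N:7]=[N:1]1)[N:8]=[N:6]2`, the forecaster thought of the isocyanide carbon C2 as a one-atom bridge laid across the ring carbons C10 and C11. As drawn, from left to right, this step is a [4+1] cycloaddition of an isocyanide to a 1,2,4,5-tetrazine. Partner A is `[C-:2]#[N+:4]c1ccoc1`, which bears C2 and N4, and partner B is `CS[c:10]1[n:1][n:7][c:11](SC)[n:8][n:6]1`, which bears N1, N6, N7, N8, C10 and C11.

Read off the drawing, partner B is a six-membered ring of four nitrogens and two carbons, with C10 and C11 opposite each other and a thiomethyl group on each. Partner A carries a furan ring on N4. Two bonds form, C2-C10 and C2-C11, and C2 ends up joined to both ring carbons, with a double bond to N4. The four ring bonds C10-N1, C10-N6, C11-N7 and N8-C11 each drop to a single bond, and N6-N8 and N7-N1 each rise to a double bond. Each thiomethyl group stays on its ring carbon, and the furan ring stays on N4.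

The forecaster reasoned that the thiomethyl groups on C10 and C11 would make the ring a weaker electrophile than a tetrazine with ester groups. It reasoned that the furan ring on N4 would make C2 a somewhat better nucleophile. The forecaster concluded that the barrier should lie above that of strongly electron-poor tetrazines and should stay within reach. The forecaster pictured C2 as a carbon that would come down on the ring from above its plane. The forecaster argued that C2 would serve at once as a nucleophile through its lone pair and as an electrophile through its empty orbital. That side-on approach should be unsymmetric even on a symmetric ring. Two long, unequal forming bonds were expected at the saddle point. The forecaster expected a tetrazine only partly folded and an isocyanide only partly bent, and it concluded that the transition state would be central.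

Now to the computed path. The path has a single stage. Start with the two bonds that the drawing says must form. The optimised saddle point has a C2-C10 distance of 1.91 Å at the transition state. The forecast of 2.05 Å for C2-C10 is 0.14 Å longer than the calculated value and counts as a hit. On the other side of C2 stands a C2-C11 distance of 2.11 Å. The forecast of 2.25 Å for C2-C11 is 0.14 Å longer than the calculated value and counts as a hit. The path closes with a C2-C10 distance of 1.59 Å at the product end of the path and a C2-C11 distance of 1.57 Å.

Lengths say where the atoms are; the bonding itself comes next. The bond orders are of Wiberg's kind, in the IAO basis and the charges are IAO charges, at B3LYP-D3(BJ)/def2-SVP. The bond order of C2-C10 at the transition state, 0.46, is larger than that of C2-C11, 0.33. The ring around those carbons is changing in the same structure. Its nitrogen-nitrogen links stand at an N6-N8 bond order of 1.59 at the transition state and an N7-N1 bond order of 1.63. On partner A the saddle point has a C2-N4 bond order of 2.38. How far have the two new bonds come? C2-C10 has made 55% of its change in bond order, and C2-C11 has made 39% of its change in bond order. The two forming bonds have made 47% of their change in bond order on average. The blind forecast that the transition state would be central holds: this is a central transition state.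

Next comes the matter of charge, seen across the two partners at the saddle point. Partner A has given up 0.20 e of charge at the transition state, and partner B has taken up 0.20 e of charge at the transition state. On the orbitals, the gap from the HOMO of partner A to the LUMO of partner B at B3LYP-D3(BJ)/def2-SVP, 4.1 eV, is smaller than the gap from the HOMO of partner B to the LUMO of partner A at B3LYP-D3(BJ)/def2-SVP, 5.4 eV.

The last question is the price of reaching this structure, and of the whole step. What follows is electronic energy at ωB97M-V/def2-TZVP on geometries from B3LYP-D3(BJ)/def2-SVP in the gas phase, with each barrier counted from the separated molecules, wherever nothing else is named. Splitting the climb into what each partner pays, the 1.3 kcal/mol of electronic energy to distort partner A, the 30.9 kcal/mol of electronic energy to distort partner B and the electronic interaction energy of -16.7 kcal/mol between them add up to the barrier of 15.5 kcal/mol in electronic energy above the separated molecules at B3LYP-D3(BJ)/def2-SVP in the gas phase. The electronic distortion energy of partner B at B3LYP-D3(BJ)/def2-SVP in the gas phase, 30.9 kcal/mol, is larger than that of partner A, 1.3 kcal/mol. The whole step comes out with a -0.8 kcal/mol reaction energy in electronic energy between the separate, relaxed molecules of the two sides at ωB97M-V/def2-TZVP//B3LYP-D3(BJ)/def2-SVP in the gas phase. Keeping the structures of the saddle point and of the minima on both sides as B3LYP-D3(BJ)/def2-SVP gave them, the barrier in electronic energy above the separated molecules in the gas phase is 15.5 kcal/mol at B3LYP-D3(BJ)/def2-SVP, 20.8 kcal/mol at M06-2X/def2-TZVP, 9.9 kcal/mol at PBE0-D3(BJ)/def2-SVP, 13.4 kcal/mol at PBE0-D3(BJ)/def2-TZVP and 19.6 kcal/mol at ωB97M-V/def2-TZVP. The blind forecast of 17.0 kcal/mol for the barrier in electronic energy above the separated molecules at ωB97M-V/def2-TZVP//B3LYP-D3(BJ)/def2-SVP in the gas phase lies 2.6 kcal/mol under the calculated value.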